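The forecaster could see the structures and the bonds that change, but it could see no number from the calculation.

The reaction as drawn is `CC(C)/[CH:3]=[S+:2]/[O-:9].c1coc(C[C:6]#[CH:7])n1>>CC(C)[C@H:3]1[S:2][O:9][C:6](Cc2ncco2)=[CH:7]1`. The step drawn here, read from left to right, is a 1,3-dipolar cycloaddition of a sulfine (a thiocarbonyl oxide) to an alkyne. Partner A is `CC(C)/[CH:3]=[S+:2]/[O-:9]`, which bears S2, C3 and O9, and partner B is `[CH:7]#[C:6]Cc1ncco1`, which bears C6 and C7.

Two bonds form, C3-C7 and O9-C6. They close a five-membered ring of C3, S2, O9, C6 and C7, the C3-S2 double bond becomes single, and the product keeps a double bond between C6 and C7. C3 bears the isopropyl group, and C6 bears the methylene link to the oxazole ring.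

What should the lengths of the forming bonds be? The forecaster reasoned that C3 would be the more nucleophilic end of the dipole. It thought C7 would be the less hindered alkyne carbon and the better one to accept negative character. The forecaster expected O9 to close more slowly onto C6 as the harder and less polarizable end. It expected C3-C7 to be the more developed contact at the transition state, and it guessed a length for each bond.

How high should the barrier be? The forecaster reasoned that the linear triple bond would have to begin to bend and that the sulfine would have to lose its planarity about sulfur. It thought those costs would join the entropic cost of bringing two molecules together.

Where should the transition state lie? The forecaster judged that the forming bonds would still be long while the sulfine would have started to pyramidalize. It concluded that the transition state would be central.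

Now the geometry of the saddle point. The path has a single stage. Its one saddle point has a single imaginary frequency of 425i cm-1. C3-C7 makes up 60% of the stretching of the two forming bonds in the imaginary mode, and O9-C6 makes up 40% of the stretching of the two forming bonds in the imaginary mode.

What are the two contacts at that point? The optimised structure has C3-C7 measuring 2.14 Å at the transition state. The forecast of 2.20 Å for C3-C7 came out 0.06 Å too long, which counts as a hit. On the oxygen side, the same structure has O9-C6 measuring 2.27 Å. The forecast of 2.40 Å for O9-C6 came out 0.13 Å too long, which counts as a hit. The closed ring has C3-C7 measuring 1.51 Å at the product end of the path and O9-C6 measuring 1.36 Å.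

Bond orders come next. By bond order is meant the Wiberg bond order in the IAO basis, by charge the IAO charge, at B3LYP-D3(BJ)/def2-SVP.

How far have the forming bonds come? The calculation assigns a C3-C7 bond order of 0.38 at the transition state and an O9-C6 bond order of 0.24. Inside the partners, the saddle point has a C3-S2 bond order of 1.33, a C7-C6 bond order of 2.49 and an S2-O9 bond order of 1.15. C3-C7 has covered 37% of the way to its product bond order, and O9-C6 has covered 23% of the way to its product bond order. On average the two forming bonds stand at 30% of their change in bond order. The step has a synchronicity of 0.77 at the transition state. The blind forecast that the transition state would be central does not hold: the saddle point is early.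

What does reaching that shape cost? The level is ωB97M-V/def2-TZVP//B3LYP-D3(BJ)/def2-SVP in the gas phase and the energies are given in free energy (harmonic, 1 M), unless something else is named; a barrier is counted from the separated molecules. In the partition of the electronic barrier, the 13.3 kcal/mol of electronic energy to distort partner A, the 9.9 kcal/mol of electronic energy to distort partner B and the electronic interaction energy of -14.0 kcal/mol between them add up to the barrier of 9.2 kcal/mol in electronic energy above the separated molecules at B3LYP-D3(BJ)/def2-SVP in the gas phase.

Which frontier pairing lies closer? The gap from the HOMO of partner B to the LUMO of partner A at B3LYP-D3(BJ)/def2-SVP, 4.9 eV, is smaller than the gap from the HOMO of partner A to the LUMO of partner B at B3LYP-D3(BJ)/def2-SVP, 6.4 eV.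

Which way has charge moved between the partners? Partner B has given up 0.05 e of charge at the transition state, and partner A has taken up 0.05 e of charge at the transition state.

What remains is the energy of the whole step and the height of its barrier. Going from the separated partners to the ring comes with a reaction energy of -39.6 kcal/mol in free energy (harmonic, 1 M) between the separate, relaxed molecules of the two sides at ωB97M-V/def2-TZVP//B3LYP-D3(BJ)/def2-SVP in the gas phase. For the climb to the saddle point, the calculation gives a barrier of 31.8 kcal/mol in free energy (harmonic, 1 M) above the separated molecules at ωB97M-V/def2-TZVP//B3LYP-D3(BJ)/def2-SVP in the gas phase. The blind forecast of 25.0 kcal/mol for the barrier in free energy (harmonic, 1 M) above the separated molecules at ωB97M-V/def2-TZVP//B3LYP-D3(BJ)/def2-SVP in the gas phase came out 6.8 kcal/mol too low.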